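`C=C/[C:9](N)=[C:4](/[C:6]#N)[OH:2]`

Two bonds carry this reaction: C9-C6 forms and C4-C6 breaks. The reactant is `C=C/[C:9](N)=[C:4](/[C:6]#N)[OH:2]` and the product is `[H]/[O+:2]=[C-:4]\[C:9](N)(C=C)[C:6]#N`.

What do the drawings say about the atoms involved? C6 is the carbon of the cyano group. In the reactant it is attached to C4, the alkene carbon that also bears the hydroxyl oxygen O2. The neighbour across the double bond is C9, which holds the amino group and the vinyl group. In the product the cyano group stands on C9, so C9 has four single bonds: to nitrogen, to the vinyl carbon, to C6 and to C4. C4 keeps only C9 and O2 as neighbours and is drawn with a negative formal charge, while O2 is drawn with a positive one and still holds its hydrogen. In the drawings C4-C9 drops to a single bond and C4-O2 rises to a double bond.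

What shape does the migration impose? C6 moves from one carbon to the adjacent one, so the reacting atoms C4, C6 and C9 form a ring of three atoms at the transition state.

Several things are open. How high does the energy stand while the cyano carbon sits between its two partners? Where on the path is the top? Does the exchange of bonds pass through a resting place, or does it run through in a single sweep?

Two conventions are needed for what comes next. For the energies, energies are given in electronic energy at B3LYP-D3(BJ)/def2-SVP in the gas phase, unless something else is named, and a barrier is counted from the minimum at the reactant end of the path. For the bonds, the bond orders are of Wiberg's kind, in the IAO basis.

Where do the atoms stand near the reactant end? The things to look at are the distance from C6 to C9 and the state of the old link from C6 to C4. In the calculation, 27% into the stretch of the path in which the bonds change, the electronic energy at B3LYP-D3(BJ)/def2-SVP in the gas phase stands at 59.8 kcal/mol above the minimum at the reactant end of the path; C9-C6 is 1.85 Å long (bond order 0.29), C4-C6 is 1.49 Å long (0.98).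

Where is the top of the path? According to the computed path, the transition state lies at 61% of the stretch of the path in which the bonds change. As to its character, judged by how far the bond changes have come, the transition state is late.

How high is that top? The computed path has a barrier of 73.9 kcal/mol in electronic energy above the minimum at the reactant end of the path at B3LYP-D3(BJ)/def2-SVP in the gas phase. A single-point energy on the same geometries yields a barrier of 70.6 kcal/mol in electronic energy above the minimum at the reactant end of the path at ωB97M-V/def2-TZVP//B3LYP-D3(BJ)/def2-SVP in the gas phase.

Is there a pause on the way? On this question, along the path the bonds change in one stage. For the new bond, C9-C6 is half changed at 45% of the stretch of the path in which the bonds change. For the old one, C4-C6 is half changed at 58% of that stretch.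

What remains is the product end. There the cyano carbon is to be judged against both of its partners once again, and the energy tells what the carbon left with two neighbours costs. Close to the end of the exchange, 95% into the stretch of the path in which the bonds change, the electronic energy at B3LYP-D3(BJ)/def2-SVP in the gas phase stands at 63.0 kcal/mol above the minimum at the reactant end of the path; C9-C6 is 1.50 Å long (bond order 0.93), C4-C6 is 2.09 Å long (0.12).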